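What could the forecaster see, and what not? The forecaster saw the structures, the bonds that change, the level and the medium; it saw no number of the calculation. The step as drawn is `N1(CCC[C@]1(C(=O)N[C@H](C(O)=O)Cc1[cH:6][cH:8][c:4](cc1)OC(C)(C)C)C)S(=O)(=O)c1cc(Cl)cc(Cl)c1.[CH3:2]>>[C@@H](NC(=O)[C@]1(N(CCC1)S(=O)(c1cc(Cl)cc(c1)Cl)=O)C)(C(O)=O)CC1[CH:6][C@@H:8]([C:4](=CC=1)OC(C)(C)C)[CH3:2]`. What happens here is an addition of a small carbon radical to a carbon of a six-membered aromatic ring.

What can be read off the drawing? C2 is the carbon of the methyl radical. In the substrate, ring carbon C8 carries a hydrogen and lies between C4 and C6, and C4 bears the tert-butoxy group. C8-C2 forms. C8-C6 drops to a single bond, and C4-C8 becomes single.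

What had to be judged from this alone? Two things: the height of the barrier and the length of the forming bond at the transition state. The forecaster reasoned that the strong new bond should pay for what the ring gives up. It expected the barrier to lie close to that for the same radical meeting a plain benzene ring. The forecaster reasoned that the near-neutral polarity of the radical should leave the ether oxygen with almost no effect on the barrier. It thought that the penalty from the tert-butyl group and the freedom of the oxygen to turn that group away should nearly cancel. The forecaster assumed that the alkyl side chain should have almost no effect. It expected dispersion attraction between the radical and the large substrate to lower the barrier slightly. The forecaster pictured an early transition state, with C2 at a distance from C8 and C8 only starting to pyramidalize.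

Before any energy can be weighed, what exactly is being counted? Gas-phase electronic energy is meant, measured from the isolated molecules. Both geometries and energies come from the neural network potential OrbMol v2.

What is the balance between the two sides? The calculation puts it at a reaction energy of -18.3 kcal/mol, between the separated, relaxed molecules of both sides. And how high is the saddle point? Here the answer is a barrier of 7.9 kcal/mol; the blind guess of 7.5 kcal/mol for the barrier lies 0.4 kcal/mol under the calculated value. The path was traced from one starting conformer.

What does the geometry say about the ring bonds at C8? The computed structures have C8-C6 measuring 1.39 Å at the reactant end of the path, C8-C6 measuring 1.41 Å at the saddle and C8-C6 measuring 1.50 Å in the path's last minimum. The neighbouring ring bond shows C4-C8 measuring 1.39 Å at the path's start, C4-C8 measuring 1.42 Å in the transition state and C4-C8 measuring 1.50 Å at the product end.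

That leaves the new bond, the one length on which the forecaster committed itself. The optimised structures give C8-C2 at 1.54 Å in the path's last minimum. The other picture of this bond has a C8-C2 distance of 2.17 Å in the transition state; the guess of 2.27 Å for C8-C2 is 0.10 Å longer than the calculated value. The potential was fitted to ωB97M-V in def2-TZVPD. To match DFT on similar steps, the energy of the separated reactants was raised by four tenths of a kcal/mol.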